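Faced with `C1CC[C@H]2C(N([C@@H]3CCN(CC(N)=O)C3=O)C([N:2]21)(C)C)=O.[CH3:7][Br:5]>>CC1(C)N([C@@H]2CCN(CC(N)=O)C2=O)C(=O)[C@@H]2CCC[N@@+:2]21[CH3:7].[Br-:5]`, the forecaster reasoned that the lone pair of N2 would attack C7 from behind and push bromide out in one displacement. As drawn, the step is a displacement of halide from an alkyl halide by a tertiary amine.

What has to be known about the structures? N2 has three carbon neighbours, and one of them is the ring carbon bearing two methyl groups. N2-C7 forms and C7-Br5 breaks, so two neutral molecules give a cation and a bromide anion.

What would that separation of charge cost? The forecaster thought the growing charges would raise the barrier. It reasoned that the carbons flanking N2 would make the approach to C7 harder. The forecaster argued that the acylated neighbouring nitrogen would draw some electron density away from N2. Both effects should raise the barrier somewhat. Bromide should leave well, and the forecaster thought the carbonyl dipoles of the large substrate could help the developing ion pair. The forecaster argued that the hydrogens of the pendant amide could reach the departing bromide and offset part of the cost. Bringing two molecules together should add a free energy cost on top of the electronic barrier.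

And the geometry? The forecaster expected C7-Br5 to be stretched well beyond its normal length. It reasoned that N2-C7 would be fairly advanced but kept a little long by the flanking carbons.

How high, then, is the barrier? The zero is the isolated molecules, in gas-phase free energy (298 K, 1 atm, Grimme's treatment of low modes), where nothing else is named. Both geometries and energies come from OrbMol v2, a neural network potential. For this step the calculation gives a 39.7 kcal/mol barrier, and the blind guess of 31.0 kcal/mol for the barrier ended up 8.7 kcal/mol too low. A single starting conformer underlies the barrier.

What does the transition state look like? GFN2-xTB provided the Wiberg bond orders and the charges. How far have the two bonds changed there? The saddle point has N2-C7 with a bond order of 0.40 in the transition structure, beside C7-Br5 with a bond order of 0.54.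

What of the breaking bond? The bromomethane shows C7-Br5 at 1.94 Å at the reactant end of the path, set against a C7-Br5 distance of 2.49 Å at the saddle point. The guess of 2.50 Å for C7-Br5 lay 0.01 Å too long.

And the new bond? The optimised structures give an N2-C7 distance of 1.49 Å at the path's end, and next to it an N2-C7 distance of 1.91 Å at the transition state. The guess of 2.07 Å for N2-C7 turned out 0.16 Å too long. The potential stands in for ωB97M-V/def2-TZVPD.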